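What do the drawn structures alone tell? The dipole `Br[C:7]#[N+:6][O-:4]` meets the chloroenone `O=C1CCC[C:2](Cl)=[CH:9]1` and gives `O=C1CCC[C@@:2]2(Cl)[O:4][N:6]=[C:7](Br)[C@@H:9]12`. C7-C9 forms and O4-C2 forms, and the reacting atoms make a ring of five atoms at the saddle point. C2 carries the chlorine, and C9 sits next to the ring carbonyl carbon. The one change is the group on C7, an atom that receives a new bond: bromine in the bromo member, hydrogen in the dipole `[CH:7]#[N+:6][O-:4]` of the hydrogen member.

What would one make of that without a number? The forecaster reasoned that the barrier depends chiefly on how much the dipole must bend, plus any repulsion between the group on C7 and the approaching alkene carbon. It reasoned that a hydrogen terminus should bend at small cost and should meet C9 with almost no repulsion. Bromine was expected to be pushed toward the hydrogen on C9 and the carbonyl region. The forecaster judged that bromine's electronic effects would give only limited help against this enone. It therefore expected the hydrogen member to have the lower barrier, by a small margin.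

An energy needs its convention before it can be read: barriers are counted from the separated molecules; unless something else is named they are given in electronic energy, in the gas phase, at ωB97M-V/def2-TZVP//B3LYP-D3(BJ)/def2-SVP. On the question of which member, the blind forecast that the hydrogen member would have the lower barrier does not hold: the barrier in electronic energy above the separated molecules at ωB97M-V/def2-TZVP//B3LYP-D3(BJ)/def2-SVP in the gas phase for the bromo member, 12.0 kcal/mol, is lower than that for the hydrogen member, 13.4 kcal/mol. How wide is the separation? By the calculation, the barrier in electronic energy above the separated molecules at ωB97M-V/def2-TZVP//B3LYP-D3(BJ)/def2-SVP in the gas phase of the bromo member lies 1.4 kcal/mol below that of the hydrogen member. The blind forecast of 1.8 kcal/mol for the gap by which the hydrogen member would lie below the other, both barriers taken in electronic energy above the separated molecules at ωB97M-V/def2-TZVP//B3LYP-D3(BJ)/def2-SVP in the gas phase, came out 3.2 kcal/mol too large.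

The changed group stands on C7. The bond to ask about next is C7-C9. In the optimised structures, C7-C9 at the transition state of the hydrogen member, 2.13 Å, is shorter than that bond at the transition state of the bromo member, 2.18 Å. What of the other new bond and the charges? Here the charges are IAO charges and the bond orders are of Wiberg's kind, in the IAO basis, at B3LYP-D3(BJ)/def2-SVP, and the two members are about the same in the O4-C2 distance, the charge on C7, the charge on O4, the charge on C9 and the charge on C2, all at the transition state. Where on the path do the saddle points lie? The computed answer is that the transition state is early in both members. Where does the step end? For the products, the reaction energy in electronic energy between the separate, relaxed molecules of the two sides at ωB97M-V/def2-TZVP//B3LYP-D3(BJ)/def2-SVP in the gas phase for the bromo member, -54.2 kcal/mol, is lower than that for the hydrogen member, -47.5 kcal/mol. Does the geometry's own level give another order? There the barrier in electronic energy above the separated molecules at B3LYP-D3(BJ)/def2-SVP in the gas phase for the hydrogen member, 9.5 kcal/mol, is higher than that for the bromo member, 7.3 kcal/mol.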